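`C1CC1[N+:4](=[CH2:5])[O-:8].Fc1cc(F)cc([C:7]#[CH:9])c1`

Two bonds have to be made on this board, C5-C7 and O8-C9, and we read both off the reaction as drawn: `C1CC1[N+:4](=[CH2:5])[O-:8].Fc1cc(F)cc([C:7]#[CH:9])c1>>Fc1cc(F)cc([C:7]2=[CH:9][O:8][N:4](C3CC3)[CH2:5]2)c1`. As drawn, no bond has to break: C5-N4 is double on the left and single on the right, and C7-C9 is triple on the left and double on the right. The step drawn here, read from left to right, is a 1,3-dipolar cycloaddition of a nitrone to an alkyne.

Let us go round the atoms. In the nitrone, N4 carries the cyclopropyl group and a positive charge, O8 carries a negative charge, and C5 is the methylene end. In the alkyne, C7 carries the ring with two fluorines and C9 carries the terminal hydrogen. So C5 joins C7, the carbon with the ring, and O8 joins C9, the terminal carbon. The molecule on the right carries a new ring of five atoms. N4 keeps its cyclopropyl group there, and C7 keeps its fluorinated ring. C9 keeps its hydrogen and now carries O8 as well. That is all the drawing tells us, and we now walk the path from the left side to the right.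

We fix our terms for the walk: the level is B3LYP-D3(BJ)/def2-SVP in the gas phase, the energies are given in electronic energy and a barrier is counted from the complex of the two partners, unless something else is named. The bond orders are of Wiberg's kind, in the IAO basis.

Let us keep our eyes on C5-C7 and O8-C9. Once 3% of the stretch of the path in which the bonds change lies behind, the electronic energy at B3LYP-D3(BJ)/def2-SVP in the gas phase has come to 6.9 kcal/mol above the complex of the two partners; C5-C7 measures 2.71 Å (bond order 0.05), O8-C9 measures 2.38 Å (0.09).

Where does the transition state lie? 41% of the stretch of the path in which the bonds change lies before the transition state. The climb to that saddle point comes out as a 15.7 kcal/mol barrier above the complex of the two partners, in electronic energy at B3LYP-D3(BJ)/def2-SVP in the gas phase. Beside it stands an 18.5 kcal/mol barrier above the complex of the two partners, in electronic energy at ωB97M-V/def2-TZVP//B3LYP-D3(BJ)/def2-SVP in the gas phase.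

How far have the two forming bonds come there? The two forming bonds have made 33% of their change in bond order at the transition state, on average: by that measure (under 40% early, over 60% late) it is early; where it lies on the way, in per cent of the stretch, is another measure. And which of the two has come further? O8-C9 and C5-C7 are about equally far along at the transition state.

Do O8-C9 and C5-C7 change one after the other? Along the path O8-C9 and C5-C7 change together. The path has a single stage. Where does each of them reach the middle of its change? C5-C7 reaches half of its change at 54% of the stretch of the path in which the bonds change, and O8-C9 reaches half of its change at 53% of that stretch.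

Now we turn to C5-C7 and O8-C9 on the other side of the saddle point. Once 98% of the stretch of the path in which the bonds change lies behind, the electronic energy at B3LYP-D3(BJ)/def2-SVP in the gas phase has come to 29.6 kcal/mol below the complex of the two partners; C5-C7 measures 1.55 Å (bond order 0.95), O8-C9 measures 1.39 Å (1.03). From the point at 98% of that stretch the energy has 12.6 kcal/mol yet to fall to the minimum at the product end of the path. The calculation gives a reaction energy of -42.2 kcal/mol between the minima at the two ends of the path, in electronic energy at B3LYP-D3(BJ)/def2-SVP in the gas phase.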